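In `COC(=O)[C:8]1=[CH:5][C@@H:7]2[C@H](C(F)(F)F)C[C@H:6]1[O:1][C:3]2=O>>COC(=O)[C:8]1=[CH:6]C[C@@H](C(F)(F)F)[CH:7]=[CH:5]1.O=[C:3]=[O:1]` two bonds have to be broken, C7-C3 and C6-O1, and none has to be made between atoms that were apart. The reactant is a ring of six carbon atoms with one carbon-carbon double bond, and a lactone link of one oxygen and one carbonyl carbon runs across it between two of those ring carbons. C8 carries the methyl ester group and is double-bonded to C5, and C5 is joined to C7. C6 bears one hydrogen, is joined to C8 and holds the lactone oxygen O1; O1 is joined to the carbonyl carbon C3, and C3 is joined to C7. The ring neighbour of C7 on its other side is the carbon that bears the trifluoromethyl group, and a methylene group links that carbon to C6. O1-C3 rises to a double bond, and C3 leaves with O1 and its carbonyl oxygen as carbon dioxide, now bearing two double-bonded oxygens. In the remaining carbon ring, C7-C5 rises to a double bond, C8-C6 rises to a double bond, and C5-C8 drops to a single bond.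

57 reactions that we have computed ourselves make up a card (the numbers of one class's reactions, counted together) of this reaction's class: each is, as drawn, a retro-Diels-Alder loss of carbon dioxide from the bicyclic adduct of a 2-pyrone and an alkene; without exception they start from the adduct of 2-pyrone, methyl 2-pyrone-3-carboxylate or methyl 2-pyrone-5-carboxylate, and a monosubstituted alkene. A barrier counts from the minimum at the reactant end of the path; all energies are electronic, at ωB97M-V/def2-TZVP//B3LYP-D3(BJ)/def2-SVP in the gas phase. Eight of ten barriers of the card lie between 35.9 kcal/mol and 39.8 kcal/mol; the median is 38.5 kcal/mol. With each member left out in turn, the median of the others misses its barrier by 1.1 kcal/mol on the mean and comes within two kcal/mol for 81% of them. This reaction's own estimate, made without it, is 38.5 kcal/mol. The barrier that the calculation finds for this reaction is 37.2 kcal/mol. That lies inside the span of the card's middle eight tenths. 1.3 kcal/mol too high: so the estimate came out, a miss about as large as the card's mean error of 1.1 kcal/mol. At the saddle point, eight of ten of the card's reactions show C7-C3 at 1.79 Å to 1.84 Å; estimate 1.83 Å, calculation 1.83 Å; eight of ten of the card's reactions show C6-O1 at 2.12 Å to 2.19 Å; estimate 2.14 Å, calculation 2.15 Å.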